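Student: What does "the barrier" mean for this cycloaddition, and how high is it?

Start with the drawn structures. The diene `[CH2:7]=[CH:8]/[CH:9]=[CH:4]/F` carries a fluorine on its end carbon C4, while its other end, C7, is a plain methylene. In the quinone `O=C1C=CC(=O)[C:3](F)=[CH:5]1`, C3 bears a fluorine and sits next to one carbonyl group, and C5 bears a hydrogen and sits next to the other. The new bonds are C7-C5 and C4-C3, so the two fluorine-bearing carbons become neighbours in `O=C1C=CC(=O)[C@@]2(F)[C@@H]1CC=C[C@@H]2F`. At the saddle point the reacting atoms form a ring of six atoms, in the exo shape.

The forecaster reasoned that the two carbonyl groups and the fluorine on C3 pull electron density out of the quinone's reacting double bond. It thought that the fluorine on C4 leaves the diene a weak donor. The meeting of two fluorinated carbons was expected to add to the climb. For the reaction energy, the forecaster argued that trading pi bonds for sigma bonds should release energy, and that lost conjugation and the neighbouring fluorines should take some of it back.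

Now a convention is needed: unless something else is named, an energy here is an electronic energy at ωB97M-V/def2-TZVP on geometries from B3LYP-D3(BJ)/def2-SVP in the gas phase, and a barrier is counted from the separated molecules. The calculation finds a barrier in electronic energy above the separated molecules at ωB97M-V/def2-TZVP//B3LYP-D3(BJ)/def2-SVP in the gas phase that comes to 18.7 kcal/mol. The blind forecast of 17.5 kcal/mol for the barrier in electronic energy above the separated molecules at ωB97M-V/def2-TZVP//B3LYP-D3(BJ)/def2-SVP in the gas phase lies 1.2 kcal/mol under the calculated value and counts as a hit. As for the energy of the whole step, the blind forecast of -28.0 kcal/mol for the reaction energy in electronic energy between the separate, relaxed molecules of the two sides at ωB97M-V/def2-TZVP//B3LYP-D3(BJ)/def2-SVP in the gas phase lies 15.6 kcal/mol over the calculated value.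

Next, the kind of energy. Zero-point energy is the vibrational energy that a molecule keeps even in its lowest vibrational state. Including it, going from electronic energy to electronic energy with zero-point energy at B3LYP-D3(BJ)/def2-SVP in the gas phase raises the barrier, counted from the separated molecules, by 1.4 kcal/mol. One step on, going from electronic energy to enthalpy at B3LYP-D3(BJ)/def2-SVP in the gas phase moves the barrier, counted from the separated molecules, by 0.7 kcal/mol, which counts as about the same. The free energy comes next: going from electronic energy to free energy (harmonic, 1 atm) at B3LYP-D3(BJ)/def2-SVP in the gas phase raises the barrier, counted from the separated molecules, by 15.0 kcal/mol. With the low modes treated after Grimme, the same saddle point shows a barrier in free energy (low modes after Grimme, 1 atm) above the separated molecules at ωB97M-V/def2-TZVP//B3LYP-D3(BJ)/def2-SVP in the gas phase that comes to 34.2 kcal/mol. Changing the standard state gives a barrier in free energy (low modes after Grimme, 1 M) above the separated molecules at ωB97M-V/def2-TZVP//B3LYP-D3(BJ)/def2-SVP in the gas phase that comes to 32.3 kcal/mol.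

Finally, the level of theory: on the geometries optimised at B3LYP-D3(BJ)/def2-SVP, the saddle point's and those of the minima on both sides, the barrier in electronic energy above the separated molecules in the gas phase comes to 12.4 kcal/mol at B3LYP-D3(BJ)/def2-SVP, 11.9 kcal/mol at B3LYP-D3(BJ)/6-31G(d), 18.4 kcal/mol at ωB97X-D/6-311+G(d,p), 16.7 kcal/mol at ωB97X-D/def2-SVP and 18.7 kcal/mol at ωB97M-V/def2-TZVP.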